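What bonds change in the step `C[N:4](C)[C@:3]1(CC2CCC2)[N:2]=[N:1]1>>C[N:4](C)[C:3]CC1CCC1.[N:2]#[N:1]`, and how high is its barrier? As drawn, from left to right, this step is a loss of dinitrogen from a diazirine to a carbene. The bonds to be broken are C3-N2 and C3-N1, and no bond has to be made between atoms that start unbonded. N2-N1 rises to a triple bond. N4-C3 is drawn as a single bond on both sides of the arrow. The reactant holds a three-membered ring of C3, N2 and N1, with a double bond between the two nitrogen atoms. Neither N1 nor N2 carries a substituent: each has its bond to C3 and its bond to the other ring nitrogen. All the substitution stands on C3, the one saturated ring atom, which has four neighbours: N1, N2, N4 and the carbon of a methylene group. N4 is the nitrogen of a dimethylamino group, so it bears two methyl groups besides its bond to C3. The methylene group links C3 to a cyclobutane ring, a four-membered carbocycle whose nearest ring carbon stands two bonds from C3. Neither the methylene group nor the cyclobutane ring takes part in any drawn bond change. The step gives two separate molecules. One is dinitrogen, which holds N2 and N1 alone. The other is `C[N:4](C)[C:3]CC1CCC1`, where C3 is the carbene centre and now bears two neighbours, N4 and the methylene carbon. Both product molecules are drawn neutral, as is the reactant. Geometries from B3LYP-D3(BJ)/def2-SVP; on them electronic energies in the gas phase, barriers from the reactant at its lowest located minimum. Between B3LYP-D3(BJ)/def2-SVP and ωB97M-V/def2-TZVP this step's barrier moves by +2.4 kcal/mol: from 17.2 kcal/mol to 19.6 kcal/mol. Of its class 53 steps are computed alike: for them that move has a median of +1.5 kcal/mol, and eight of ten lie between -0.2 kcal/mol and +2.6 kcal/mol: this step lies inside that span. What to allow for on a next step of this class computed alike: 1.7 kcal/mol around the barrier at B3LYP-D3(BJ)/def2-SVP with the class's median added, as in eight of ten or more of these steps. On this step itself 17.2 kcal/mol with the median added gives 18.7 kcal/mol, 0.9 kcal/mol from the 19.6 kcal/mol at ωB97M-V/def2-TZVP: within that allowance; with nothing added the two barriers lie 2.4 kcal/mol apart; this step is one of the 53 steps counted.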